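`O=C([C@H]1C[C@H:6]2[CH:9]=[N:3][C@@H:7]1[N:5]=[N:4]2)C(F)(F)F`

Let us start with what sits on the reacting atoms. C6 and C7 are the two bridgeheads of a bicycle with three two-atom bridges. C6 carries N4, C9, a hydrogen and the ring methylene. C7 carries N5, N3, a hydrogen and the ring carbon that bears the trifluoroacetyl group.

Here is the step on the board: `O=C([C@H]1C[C@H:6]2[CH:9]=[N:3][C@@H:7]1[N:5]=[N:4]2)C(F)(F)F>>O=C([C@H]1C[CH:6]=[CH:9][N:3]=[CH:7]1)C(F)(F)F.[N:4]#[N:5]`. Two bonds break, C6-N4 and N5-C7, and N4 and N5 leave as dinitrogen. What remains is a six-membered ring of C6, C9, N3, C7, the carbon with the trifluoroacetyl group and the methylene. In it C6-C9 rises to a double bond, C7-N3 rises to a double bond, and N3-C9 drops to a single bond, while in the departing dinitrogen N4-N5 rises to a triple bond. As drawn, from left to right, this step is a retro-Diels-Alder loss of dinitrogen from the bicyclic adduct of an azine and an alkene.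

How high does the saddle point stand above the reactant, what energy separates the two sides, and how far do the numbers differ from one level to the next?

The setting, unless another is named: electronic energy, B3LYP-D3(BJ)/def2-SVP, the gas phase; a barrier is measured from the reactant at its lowest located minimum. Our saddle point and the minima on both sides are optimised at B3LYP-D3(BJ)/def2-SVP, and every other level we take up is a single point on those structures. The calculation finds a barrier in electronic energy above the reactant at its lowest located minimum at B3LYP-D3(BJ)/def2-SVP in the gas phase that comes to 7.8 kcal/mol. For the whole step we write down a reaction energy of -29.7 kcal/mol in electronic energy between the separate, relaxed molecules of the two sides at B3LYP-D3(BJ)/def2-SVP in the gas phase.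

We take the other levels one functional at a time, and we begin with M06-2X/6-31G(d). On our structures the computed saddle point stands at a barrier in electronic energy above the reactant at its lowest located minimum at M06-2X/6-31G(d)//B3LYP-D3(BJ)/def2-SVP in the gas phase that comes to 11.0 kcal/mol. Going from B3LYP-D3(BJ)/def2-SVP to M06-2X/6-31G(d)//B3LYP-D3(BJ)/def2-SVP, in electronic energy in the gas phase, raises the barrier, counted from the reactant at its lowest located minimum, by 3.2 kcal/mol. The two sides are separated by a reaction energy of -28.4 kcal/mol in electronic energy between the separate, relaxed molecules of the two sides at M06-2X/6-31G(d)//B3LYP-D3(BJ)/def2-SVP in the gas phase.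

Now comes a pair that shares one functional across two basis sets, PBE0-D3(BJ)/def2-SVP and then PBE0-D3(BJ)/def2-TZVP. With the first basis set we note a barrier in electronic energy above the reactant at its lowest located minimum at PBE0-D3(BJ)/def2-SVP//B3LYP-D3(BJ)/def2-SVP in the gas phase that comes to 11.5 kcal/mol. Going from B3LYP-D3(BJ)/def2-SVP to PBE0-D3(BJ)/def2-SVP//B3LYP-D3(BJ)/def2-SVP, in electronic energy in the gas phase, raises the barrier, counted from the reactant at its lowest located minimum, by 3.7 kcal/mol. The two sides stand at a reaction energy of -21.5 kcal/mol in electronic energy between the separate, relaxed molecules of the two sides at PBE0-D3(BJ)/def2-SVP//B3LYP-D3(BJ)/def2-SVP in the gas phase.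

On to the second basis set of the pair, where the board takes a barrier in electronic energy above the reactant at its lowest located minimum at PBE0-D3(BJ)/def2-TZVP//B3LYP-D3(BJ)/def2-SVP in the gas phase that comes to 10.5 kcal/mol. Going from B3LYP-D3(BJ)/def2-SVP to PBE0-D3(BJ)/def2-TZVP//B3LYP-D3(BJ)/def2-SVP, in electronic energy in the gas phase, raises the barrier, counted from the reactant at its lowest located minimum, by 2.7 kcal/mol. Its entry for the whole step is a reaction energy of -25.3 kcal/mol in electronic energy between the separate, relaxed molecules of the two sides at PBE0-D3(BJ)/def2-TZVP//B3LYP-D3(BJ)/def2-SVP in the gas phase.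

The final name on the board is ωB97X-D/def2-TZVP. For the saddle point we write a barrier in electronic energy above the reactant at its lowest located minimum at ωB97X-D/def2-TZVP//B3LYP-D3(BJ)/def2-SVP in the gas phase that comes to 11.5 kcal/mol. The two sides come out at a reaction energy of -33.3 kcal/mol in electronic energy between the separate, relaxed molecules of the two sides at ωB97X-D/def2-TZVP//B3LYP-D3(BJ)/def2-SVP in the gas phase. Going from B3LYP-D3(BJ)/def2-SVP to ωB97X-D/def2-TZVP//B3LYP-D3(BJ)/def2-SVP, in electronic energy in the gas phase, raises the barrier, counted from the reactant at its lowest located minimum, by 3.7 kcal/mol.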